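Let us put the structures on the board and read them slowly. The reaction as drawn is `COC[C:8]#[N+:6][C-:4](C)[C:7](C)=[O:5]>>COC[c:8]1[n:6][c:4](C)[c:7](C)[o:5]1`. As drawn, from left to right, this step is a ring closure of a C-acyl nitrile ylide to an oxazole.

We start on the left, at C8. It carries a methoxymethyl group, and a triple bond joins it to N6, which bears the formal plus charge. The neighbour of N6 is C4, with the formal minus charge and a methyl group of its own. Next to C4 sits C7, the carbonyl carbon of an acetyl group: it holds a second methyl group and a double bond to O5. So the chain of reacting atoms runs from C8 through N6, C4 and C7 out to O5, and its two ends are the atoms that have to meet.

On the right of the arrow we find a five-membered ring with no formal charges left. The substituents stay where they were: the methoxymethyl group on C8, a methyl group on C4 and another on C7. One bond is drawn as new: C8-O5 forms and closes the ring. The remaining change in the drawing is a shift of bond types along the chain. C8-N6 goes from a triple to a double bond, C4-C7 rises to a double bond, and C7-O5 drops to a single bond.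

Now to the calculation. Unless something else is named, an energy here is an electronic energy at B3LYP-D3(BJ)/def2-SVP in the gas phase and a barrier is counted from the minimum at the reactant end of the path. By bond order is meant the Wiberg bond order in the IAO basis, by charge the IAO charge. The path runs in one stage.

Where on that path does the transition state lie? The transition state lies at 26% of the stretch of the path in which the bonds change. How far has the forming bond C8-O5 come there? At the transition state the forming bond stands at 13% of its change in bond order; under 40% counts as early and over 60% as late, so it is early; the per cent of the stretch measures something else, the place on the way.

We look at the two ends of the chain, C8 and O5: once 25% of the stretch of the path in which the bonds change lies behind, the electronic energy at B3LYP-D3(BJ)/def2-SVP in the gas phase has come to 3.3 kcal/mol above the minimum at the reactant end of the path; C8-O5 measures 2.42 Å (bond order 0.20). How high is the barrier for this ring closure? The calculation gives a 3.3 kcal/mol barrier at B3LYP-D3(BJ)/def2-SVP in the gas phase, in electronic energy, above the minimum at the reactant end of the path. Beside it stands a 2.4 kcal/mol barrier at ωB97M-V/def2-TZVP//B3LYP-D3(BJ)/def2-SVP in the gas phase, in electronic energy, above the minimum at the reactant end of the path.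

We return to C8 and O5 at a second point: once 51% of the stretch of the path in which the bonds change lies behind, the electronic energy at B3LYP-D3(BJ)/def2-SVP in the gas phase has come to 1.0 kcal/mol above the minimum at the reactant end of the path; C8-O5 measures 2.08 Å (bond order 0.41).

At 51% of that stretch the path is not yet at its end: the energy there lies 39.8 kcal/mol above the minimum at the product end of the path. The ring closure comes with a -38.8 kcal/mol reaction energy at B3LYP-D3(BJ)/def2-SVP in the gas phase, in electronic energy, between the minima at the two ends of the path. This step's reaction energy is better taken from ωB97M-V/def2-TZVP, which on the same geometries gives -47.3 kcal/mol.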